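I start with the drawings: the first reaction is `C[CH:5]=[O:12].C=[C:11]=[O:10]>>C=[C:11]1[O:10][CH:5](C)[O:12]1`, and the second reaction is `N[C:3]([N+:7]#[C:6][O-])=[CH2:8]>>N[C:3]1=[N:7][C:6](=O)[CH2:8]1`.

I take the first reaction now. Two molecules go in. One is acetaldehyde, `C[CH:5]=[O:12]`. I read it atom by atom: a methyl group on C5, one hydrogen on C5, and a double bond from C5 to O12. The other is ketene, `C=[C:11]=[O:10]`. Here a methylene end is doubly bonded to C11, and C11 is doubly bonded to O10. That gives C11 two double bonds, one on each side. Neither molecule carries a formal charge.

What has to change? I commit to the pairing that the drawing shows. C5-O10 forms. O12-C11 forms. Both new bonds run between the two molecules, and each joins the carbon of one to the oxygen of the other. The aldehyde oxygen ends on the ketene carbon. The ketene oxygen ends on the aldehyde carbon. C5-O12 drops to a single bond. C11-O10 drops to a single bond.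

Now the end of the drawing, `C=[C:11]1[O:10][CH:5](C)[O:12]1`. I walk round its ring: C11, O10, C5, O12, and back to C11. That makes four ring atoms, two carbons and two oxygens, alternating. C5 keeps its methyl group and its hydrogen. C11 keeps its methylene end, and that carbon-carbon double bond now stands outside the ring. Both carbonyl groups are gone. In their place C5 holds two ring oxygens, and C11 holds the same two. No hydrogen has moved. One product molecule stands at the end of the drawing.

The first reaction's barriers are counted from the separated molecules, the second's from the minimum at the reactant end of the path; all stand at ωB97M-V/def2-TZVP on geometries from B3LYP-D3(BJ)/def2-SVP in the gas phase. A frequency calculation at B3LYP-D3(BJ)/def2-SVP gives the zero-point and thermal terms; the temperature is 298.15 K. From electronic energy to free energy, the first reaction's barrier in kcal/mol reads 39.1 (electronic energy), 41.8 (zero-point energy added), 40.5 (enthalpy), 53.0 (free energy, harmonic, 1 atm), 51.4 (free energy, low modes after Grimme, 1 M).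

Now the second reaction. One molecule goes in, `N[C:3]([N+:7]#[C:6][O-])=[CH2:8]`. I read it from the centre outward. C3 bears an amino group. C3 is doubly bonded to C8, a methylene end. C3 is also singly bonded to N7. N7 is triply bonded to C6, and C6 carries an oxygen with a negative formal charge. N7 has the positive formal charge. The two charges sit with one atom between them, and the molecule as a whole is neutral. The chain C8, C3, N7, C6 is open at the start.

What has to change here? C8-C6 forms. The methylene end reaches the carbon at the other end of the chain, and that closes the ring. It is the one new bond in the drawing. N7-C6 drops to a single bond. C3-C8 drops to a single bond. C3-N7 rises to a double bond, and so does the bond from C6 to its oxygen. One bond forms, none breaks, and the other four change order.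

The end of the drawing is `N[C:3]1=[N:7][C:6](=O)[CH2:8]1`. I walk round again: C3, N7, C6, C8, and back to C3. That makes four ring atoms, three carbons and one nitrogen. C6 now carries a carbonyl oxygen. The formal charges on N7 and on that oxygen are gone. C8 has become a ring methylene. C3 keeps its amino group, and its double bond now runs to the ring nitrogen. One molecule goes in and one molecule comes out.

The barrier of the second reaction, kind by kind, in kcal/mol: 25.9 (electronic energy), 25.3 (with zero-point energy), 24.7 (enthalpy), 26.2 (free energy, harmonic, 1 atm), 26.0 (free energy, low modes after Grimme, 1 M).

One drawing starts from two molecules, the other from one.

At 298.15 K a move of the standard state from 1 atm to 1 M takes 1.9 kcal/mol (RT ln 24.46) off a free-energy barrier where two molecules become one saddle point, as in the first reaction; where one species goes in, as in the second reaction, it changes nothing. What is left of the last step once the standard state is set aside, about +0.2 in the first reaction and about -0.2 kcal/mol in the second, is the low modes' treatment after Grimme.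

I lay the two drawings next to each other. The ring of the first reaction holds two oxygens. The ring of the second holds one nitrogen, and its oxygen stands outside the ring on a carbonyl carbon. The first product keeps a carbon-carbon double bond outside its ring. The second product has a carbon-nitrogen double bond inside its ring. The first reaction makes two new bonds, the second one. Formal charges appear only at the start of the second drawing. Both drawings end in a neutral molecule with a four-membered ring.

Counting what enters each drawing, two molecules go into the first reaction, one into the second reaction; in neither is a hydrogen among the atoms whose bonds form or break.

For ketene with the aldehyde and for the single molecule, the calculation finds that the first reaction's barrier is the higher in both: by 13.2 kcal/mol in electronic energy and by 25.4 kcal/mol in free energy (low modes after Grimme, 1 M), a gap wider by 12.2 kcal/mol.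

Two molecules become one ring in the first reaction, and one open chain becomes one ring in the second.

Counted as the first reaction's barrier less the second's, the gap goes from +13.2 kcal/mol in electronic energy to +25.4 kcal/mol in free energy (low modes after Grimme, 1 M); of this change by +12.2 kcal/mol, zero-point energy gives +3.3, the step to enthalpy -0.7, the step to free energy +11.0 and the last step -1.4 kcal/mol. The largest of the four parts is that of the step to free energy; the parts of the step to free energy and of the last step have opposite signs.

Each reaction passes a saddle point with a ring of four reacting atoms, and from enthalpy to free energy (harmonic, 1 atm) the first reaction's barrier shifts by +12.5 and the second reaction's by +1.5 kcal/mol; 11.0 kcal/mol lies between the two steps, and the higher one is the first reaction's.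

Ketene and the aldehyde are one structure at their saddle point.

Of the first reaction's step of +12.5 kcal/mol from enthalpy to free energy (harmonic, 1 atm), translation gives +10.5, rotation +4.1, the vibrations -2.1 kcal/mol.

One molecule goes in on the other side, and it is still one structure at its saddle point.

The second reaction: translation 0.0, rotation +0.1, vibrations +1.4 kcal/mol: together the step of +1.5 kcal/mol from enthalpy to free energy (harmonic, 1 atm).

Two molecules tied into one structure on one side, a single molecule on the other: translation and rotation, the motion of whole molecules, move the first reaction's barrier by +14.6 and the second reaction's by +0.1 kcal/mol: in the first reaction the vibrations give back a part of what the lost motion costs.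

Back with my own pair of drawings, the step from enthalpy to free energy is the higher for the reaction from two molecules, as in 100 of 100 pairs of this kind.

Where two molecules must meet, the saddle point has less freedom of motion than the separate molecules; the entropy lost, times the temperature, adds to the free-energy barrier.

Turning to each drawing once more, in both reactions the step that moves the barrier most is the step from enthalpy to free energy (harmonic, 1 atm): +12.5 kcal/mol in the first, +1.5 kcal/mol in the second.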